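On seeing the structures, the forecaster reasoned that the acetyl group on the anionic nitrogen would spread out that charge. The step in question is `CC(=O)[N-:1][N+:7](C)=[CH2:3].c1coc(C[C:8]#[CH:6])n1>>CC(=O)[N:1]1[N:7](C)[CH2:3][C:8](Cc2ncco2)=[CH:6]1`. The step drawn here, read from left to right, is a 1,3-dipolar cycloaddition of an azomethine imine to an alkyne. Partner A is `[CH2:3]=[N+:7](C)[N-:1]C(C)=O`, which bears N1, C3 and N7, and partner B is `[CH:6]#[C:8]Cc1ncco1`, which bears C6 and C8.

What does the drawing settle by itself? Partner A is a chain of three atoms, N1, N7 and C3. The acetyl group stands on N1, which bears the formal negative charge. A methyl group stands on N7, which bears the formal positive charge, and C3 is a methylene end. Partner B ends in a triple bond between C8 and C6. C6 carries a hydrogen, and C8 carries a methylene group linked to an oxazole ring. Two bonds form, C3-C8 and N1-C6. C3-N7 drops to a single bond, and C8-C6 ends as a double bond. The product holds a five-membered ring with two neighbouring nitrogens, and the oxazole side chain comes through untouched.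

Which way should the electrons run? The acetyl group was thought to lower the highest occupied orbital of partner A. The forecaster expected partner A to give electrons into the empty orbital of partner B, and it reasoned, probably mistakenly, that C3 would be the attacking end, whereas the nucleophilic end of an azomethine imine is the terminal nitrogen, here N1.

Which bond should move more readily? The forecaster argued that the alkyl group on C8 would make the bond to that carbon somewhat slow to form. The terminal carbon C6 should be the more accessible end, and it should also be the more electrophilic one. The forecaster therefore expected N1-C6 to be the shorter forming bond at the saddle point, and it expected C3-C8 to be the longer.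

What should the climb cost? The forecaster reasoned that the acyl group would steady partner A and that the alkyne would give up its linearity only in part. The forecaster inferred a barrier height above the complex of the two partners from those points.

What should the saddle point look like? The forecaster concluded that the transition state would be early, and it pictured the forming bonds as still long and the alkyne as bent only slightly.

What kind of path joins the two ends? The path has a single stage. Its saddle point has a single imaginary frequency of 350i cm-1.

How high does that saddle point stand? Unless something else is named, an energy here is an electronic energy with zero-point energy at ωB97M-V/def2-TZVP on geometries from B3LYP-D3(BJ)/def2-SVP in the gas phase and a barrier is counted from the complex of the two partners. The whole step brings a reaction energy of -53.6 kcal/mol at ωB97M-V/def2-TZVP//B3LYP-D3(BJ)/def2-SVP in the gas phase, in electronic energy with zero-point energy, between the minima at the two ends of the path. The surrounding medium comes next. Going from the gas phase to the SMD (solvation model based on density) continuum model of acetonitrile at B3LYP-D3(BJ)/def2-SVP, in electronic energy, raises the barrier, counted from the separated molecules, by 3.3 kcal/mol. Going from the gas phase to the SMD (solvation model based on density) continuum model of toluene at B3LYP-D3(BJ)/def2-SVP, in electronic energy, raises the barrier, counted from the separated molecules, by 1.4 kcal/mol. Now the barrier across the methods. On the geometries optimised at B3LYP-D3(BJ)/def2-SVP, the saddle point's and those of the minima on both sides, the barrier in electronic energy with zero-point energy above the complex of the two partners in the gas phase comes to 12.4 kcal/mol at B3LYP-D3(BJ)/def2-SVP, 14.9 kcal/mol at B3LYP-D3(BJ)/def2-TZVP, 16.7 kcal/mol at ωB97X-D/6-311+G(d,p), 17.3 kcal/mol at ωB97X-D/def2-TZVP and 16.5 kcal/mol at ωB97M-V/def2-TZVP. The blind forecast of 14.0 kcal/mol for the barrier in electronic energy with zero-point energy above the complex of the two partners at ωB97M-V/def2-TZVP//B3LYP-D3(BJ)/def2-SVP in the gas phase lies 2.5 kcal/mol under the calculated value.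

How long are the forming bonds at that point? The optimised structure has C3-C8 at 2.27 Å at the transition state. The forecast of 2.45 Å for C3-C8 is 0.18 Å longer than the calculated value. The same structure has N1-C6 at 2.26 Å. As to the nitrogen-carbon distance, the forecast of 2.15 Å for N1-C6 is 0.11 Å shorter than the calculated value and counts as a hit. The closed ring of the product has C3-C8 at 1.51 Å at the product end of the path and N1-C6 at 1.40 Å.

What moves in the imaginary mode? C3-C8 makes up 75% of the stretching of the two forming bonds in the imaginary mode, and N1-C6 makes up 25% of the stretching of the two forming bonds in the imaginary mode.

What do the orbitals and the charges of the two partners look like? The gap from the HOMO of partner A to the LUMO of partner B at B3LYP-D3(BJ)/def2-SVP, 5.8 eV, is larger than the gap from the HOMO of partner B to the LUMO of partner A at B3LYP-D3(BJ)/def2-SVP, 5.1 eV. The bond orders are of Wiberg's kind, in the IAO basis and the charges are IAO charges, at B3LYP-D3(BJ)/def2-SVP. Partner A has given up 0.05 e of charge at the transition state, and partner B has taken up 0.05 e of charge at the transition state.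

How far have the bonds come? The bond order of C3-C8 at the transition state, 0.29, and that of N1-C6, 0.27, are about the same. The multiple bonds of the partners have a bond order of 1.45 for C3-N7 at the transition state and a bond order of 2.54 for C8-C6. C3-C8 stands at 28% of its change in bond order, and N1-C6 stands at 23% of its change in bond order. On average the two forming bonds stand at 26% of their change in bond order. The pair has a synchronicity of 0.90 at the transition state. On the look of the saddle point, the blind forecast that the transition state would be early holds: the saddle point is early.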